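Look first at the groups around the reacting atoms in `O=C(c1ccccc1)c1ccc(N2CCC[C@@H](C[OH:7])C2)c([N+](=O)[O-])c1.CC(C)[C:4](=O)[n+:5]1ccc(N2CCCC2)cc1.C[C:1](=O)[O-:8]>>CC(C)[C:4](=O)[O:7]C[C@@H]1CCCN(c2ccc(C(=O)c3ccccc3)cc2[N+](=O)[O-])C1.C[C:1](=O)[OH:8].c1c[n:5]ccc1N1CCCC1`. O7 sits on a methylene group attached to a saturated nitrogen ring, and it carries H7. C4 is a carbonyl carbon that bears an isopropyl group and is bonded to N5. N5 is the positively charged nitrogen of a pyridine ring, with a pyrrolidine ring on the carbon opposite. O8 is the negatively charged oxygen of the acetate, bonded to C1.

The step is an acyl transfer from an acyl pyridinium ion to an alcohol, with a carboxylate taking the proton.

Which bonds have to change? O7-C4 and H7-O8 form, while C4-N5 and O7-H7 break.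

What would one expect from these structures? The forecaster saw the drawings, the changing bonds, the method and the questions, but no number. The forecaster pictured the reactants as a tight ion pair in the gas phase. It reasoned that the electrophile and the base would both be very strong there, and that the proton and the acyl group could move within one organised assembly. It expected the main costs to be the loss of carbonyl character at C4 and some reorganisation of the ion pair.

The forecaster reasoned that the highest point should have C4 becoming tetrahedral. It reasoned that the pyrrolidinopyridine would be a fairly good donor, so C4-N5 should stretch only moderately there.

The forecaster assumed that a neutral alcohol would add poorly without help, so attack by O7 should need substantial removal of H7. It mistakenly thought that acetate and an alkoxide would have comparable proton affinities in the gas phase, where an alkoxide is in fact a much stronger base, and on that premise it expected H7 to sit between O7 and O8, somewhat closer to O8.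

How long are the reacting bonds at the saddle point? The optimised structure has 1.93 Å for O7-C4 and 1.17 Å for H7-O8 and 1.53 Å for C4-N5 and 1.24 Å for O7-H7 in the transition state.

What of the bond to the pyridine nitrogen? For comparison, the calculation finds C4-N5 at 1.48 Å at the path's reactant end. The blind guess of 1.65 Å for C4-N5 at the transition state came out 0.12 Å too long.

And the proton? The figure to set beside its bond to O7 is O7-H7 measuring 1.02 Å in the path's first minimum. The blind guess of 1.25 Å for O7-H7 in the transition structure was 0.01 Å too long.

How far have these bonds changed? Bond orders are of Wiberg's kind, by GFN2-xTB. At C4 the structure shows a bond order of 0.34 for O7-C4 at the transition state and a bond order of 0.82 for C4-N5. Around H7 stand a bond order of 0.35 for O7-H7 and a bond order of 0.48 for H7-O8.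

How large is the barrier? The scale is gas-phase electronic energy, from the reactant-side minimum; at the start of the path the molecules form one complex. The neural network potential OrbMol v2 produced both energies and geometries. The potential imitates ωB97M-V/def2-TZVPD. Each electronic energy carries a correction from a small network taught on like steps at the potential's target DFT level. The climb comes out as a barrier of 7.2 kcal/mol. The blind guess of 12.0 kcal/mol for the barrier was 4.8 kcal/mol too high. Just one starting conformer and arrangement of the partners was followed.

Where does the step end? The products come with a -13.1 kcal/mol reaction energy between the minima at either end, where the products stay together as one complex. Zero-point energy is missing from the electronic energies, while a hydrogen moves in this step. The path ends with the pyridine off the carbon, and a shallow adduct in between cannot be ruled out at the reference level.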